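How far along its path does the saddle point of this step lie, and where does that place the step among its like?

At the reactant end of the path, before any bond has started to change, stand two separate molecules: the diazo compound `COC(=O)[C:3](C)=[N+:9]=[N-:5]` and the alkyne `Br[C:2]#[CH:6]`. The product end is the ring compound `COC(=O)[C@:3]1(C)[N:9]=[N:5][C:2](Br)=[CH:6]1`. As drawn, from left to right, this step is a 1,3-dipolar cycloaddition of a diazo compound to an alkyne.

In the diazo compound, C3 is the carbon of the diazo unit. It carries a methyl group and a methyl ester group, attached through the carbonyl carbon of the ester, and a double bond joins it to N9. N9 is the central nitrogen and bears the formal positive charge. N5 is the terminal nitrogen and bears the formal negative charge. The alkyne has two carbons, joined by a triple bond: C2 bears a bromine atom and C6 bears a hydrogen atom.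

Two bonds form in this step, C3-C6 and N5-C2. Each joins one end of the diazo unit to one end of the alkyne: C3 bonds to the hydrogen-bearing carbon C6, and the terminal nitrogen N5 bonds to the bromine-bearing carbon C2. As drawn, no bond breaks. C3-N9 drops to a single bond, and C6-C2 drops to a double bond. N9-N5 is drawn as a double bond on both sides of the reaction, and the product bears no formal charges.

The substituents stay where they were. The methyl group and the ester group remain on C3, which now has four single bonds and is drawn as a stereocentre. The bromine atom remains on C2, now bonded to N5 and C6, and the hydrogen atom remains on C6, now bonded to C3 and C2. N9 is bonded to C3 and N5, and N5 to N9 and C2. The drawn product therefore contains a five-membered ring made of C3, N9, N5, C2 and C6.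

At the saddle point, the reacting atoms form a ring of five atoms.

At B3LYP-D3(BJ)/def2-SVP in the gas phase: electronic energies, counted from the complex of the two partners; a bond's progress is the share made of its change in Wiberg bond order between the path's two ends. This step's barrier is 19.3 kcal/mol and its reaction energy -43.5 kcal/mol. The saddle point has C3-C6 at 2.24 Å (bond order 0.29) and N5-C2 at 2.31 Å (bond order 0.25). At the saddle point the two forming bonds have come 26% of their way on the mean; its class, 233 steps computed alike, has a median of 27%, with eight of ten from 23% to 30%: this step lies inside that span. Up to a reaction energy of -44.0 kcal/mol, their median, these steps make up the more downhill half, with saddle points at a median of 25%; the other half at 28%: in this class the bonds have come less far at the saddle points of the more downhill steps; this step is of the less downhill half. Its class beside two others computed alike, in the order of their median reaction energies; each gives that median and the median of how far the bonds have come at the saddle points: this step's class, 233 steps: -44.0 kcal/mol, 27%; a 1,3-dipolar cycloaddition of a sulfine (a thiocarbonyl oxide) to an alkene, 299 steps: -30.6 kcal/mol, 37%; a loss of dihydrogen from a cyclohexa-1,4-diene to an arene, 45 steps: -3.4 kcal/mol, 47%. A next step of this step's class has 4 points to allow for around the class's median: eight of ten or more of its steps keep within that; less far the more downhill that next step is. At the more reliable ωB97M-V/def2-TZVP the median reaction energy for the 1,3-dipolar cycloaddition of a sulfine to an alkene would be about -27 kcal/mol in place of -30.6 kcal/mol.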